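Student: When somebody quotes "the barrier" for this loss of sulfur dioxide from a ring, which number do they mean?

Tutor: Begin with the drawing, `O=[S:7]1(=O)[CH2:8][CH:4]=[CH:3][C@@H:5]1Cc1ccccc1`. The ring has five atoms: S7, C8, C4, C3 and C5. S7 carries two oxygens and is bonded to both C8 and C5. C8 is a methylene, with two hydrogens. C5 has one hydrogen and the benzyl group, so the two carbons on sulfur differ. C4 and C3 share the ring's double bond.

Now read the change. Two bonds break, C8-S7 and C5-S7, and sulfur dioxide leaves. The diene `[CH2:8]=[CH:4]/[CH:3]=[CH:5]/Cc1ccccc1` remains: C8-C4 rises to a double bond, C3-C5 rises to a double bond, and C4-C3 drops to a single bond. This whole change belongs to one saddle point, and your question is about the height of that saddle point.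

Three things are open. How high is it? From which minimum is the height counted? How far does the number move when the same structures are treated by other methods?

Let us settle the convention. What follows is electronic energy at ωB97M-V/def2-TZVP on geometries from B3LYP-D3(BJ)/def2-SVP in the gas phase wherever nothing else is named, with each barrier counted from the reactant at its lowest located minimum. On that convention, the step has a barrier in electronic energy above the reactant at its lowest located minimum at ωB97M-V/def2-TZVP//B3LYP-D3(BJ)/def2-SVP in the gas phase that comes to 31.7 kcal/mol.

Next, the starting point. This step begins from one molecule, so there are no separated partners to count from. Even so, one saddle point can carry a second count. The same saddle point also has a barrier in electronic energy above the minimum at the reactant end of the path at ωB97M-V/def2-TZVP//B3LYP-D3(BJ)/def2-SVP in the gas phase that comes to 31.8 kcal/mol.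

Now hold the structures still and vary the method. Keeping the structures of the saddle point and of the minima on both sides as B3LYP-D3(BJ)/def2-SVP gave them, the barrier in electronic energy above the reactant at its lowest located minimum in the gas phase is 19.4 kcal/mol at B3LYP-D3(BJ)/def2-SVP, 26.9 kcal/mol at M06-2X/6-311+G(d,p), 29.7 kcal/mol at M06-2X/def2-TZVP, 27.8 kcal/mol at ωB97X-D/def2-SVP and 31.7 kcal/mol at ωB97M-V/def2-TZVP.

The same comparison can also be quoted as a shift, with the geometry's own level as the reference. Set against B3LYP-D3(BJ)/def2-SVP, M06-2X/6-311+G(d,p)//B3LYP-D3(BJ)/def2-SVP raises the barrier, counted from the reactant at its lowest located minimum, by 7.4 kcal/mol, both in electronic energy in the gas phase. Likewise, set against B3LYP-D3(BJ)/def2-SVP, M06-2X/def2-TZVP//B3LYP-D3(BJ)/def2-SVP raises the barrier, counted from the reactant at its lowest located minimum, by 10.2 kcal/mol, both in electronic energy in the gas phase. In the same way, set against B3LYP-D3(BJ)/def2-SVP, ωB97X-D/def2-SVP//B3LYP-D3(BJ)/def2-SVP raises the barrier, counted from the reactant at its lowest located minimum, by 8.4 kcal/mol, both in electronic energy in the gas phase.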